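Given the reaction `C[Si:3](C)(C)[C:6](c1cc(F)cc(F)c1)=[O:2]>>C[Si:3](C)(C)[O:2][C:6]c1cc(F)cc(F)c1`, where on its path does the saddle point of this step lie, and where does that place the step among the other steps of its class?

The bond to be made is Si3-O2 and the bond to be broken is Si3-C6. A third bond changes in the same step: C6-O2 drops to a single bond. As drawn, from left to right, this step is a 1,2-shift of silicon from carbon to oxygen in an acylsilane.

The reactant, `C[Si:3](C)(C)[C:6](=[O:2])c1cc(F)cc(F)c1`, is one neutral molecule built around a carbonyl group. Its carbonyl carbon, C6, has three neighbours as drawn: the oxygen O2, joined by a double bond; the silicon Si3, joined by a single bond; and an aryl ring, joined by a single bond through one ring carbon. Si3 bears three methyl groups, so it belongs to a trimethylsilyl group, and its fourth bond goes to C6. The aryl ring is a phenyl ring with a fluorine on each of its two meta positions, and both of its ortho positions carry hydrogen. O2 has C6 as its one neighbour in the reactant.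

The product, `C[Si:3](C)(C)[O:2][C:6]c1cc(F)cc(F)c1`, holds the same atoms, and it too is neutral as drawn. The trimethylsilyl group stands on O2 there, so O2 has two neighbours, Si3 and C6, each joined by a single bond. C6 has two neighbours as well, O2 and the aryl ring, which makes it a carbene carbon with a siloxy group on one side and the fluorinated ring on the other. The three methyl groups stay on Si3 from one end of the step to the other, and the aryl ring stays on C6 with its two fluorines in place.

The step is therefore a rearrangement inside one molecule, with nothing entering and nothing leaving. Three atoms carry all of its bond changes: Si3, C6 and O2. C6 and O2 stay bonded to each other throughout, and Si3 passes from the one to the other. The question now comes down to how much of the change in Si3-O2 and Si3-C6 has taken place at the saddle point.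

A bond's progress is the share made of its change in Wiberg bond order from end to end of the path; the energies, electronic, in the gas phase, at B3LYP-D3(BJ)/def2-SVP, count from the minimum at the reactant end of the path. This step's barrier is 36.0 kcal/mol and its reaction energy +28.3 kcal/mol. The saddle point has Si3-O2 at 1.89 Å (bond order 0.40) and Si3-C6 at 2.05 Å (bond order 0.48). On the mean the two forming and breaking bonds have come 51% of their way at the saddle point; the 50 steps of its class computed alike show a median of 56%, eight of ten between 50% and 62%: this step lies at the lower edge of that span, within a point of its end. Of these steps the half with a reaction energy of +32.5 kcal/mol or under has its saddle points at a median of 51%, the other half at 58%: in this class the bonds have come less far at the saddle points of the less uphill steps; this step is of the less uphill half. Its class beside two others computed alike, in the order of their median reaction energies; each gives that median and the median of how far the bonds have come at the saddle points: a hydroboration of an alkyne by a free monomeric borane, boron and hydrogen adding to one side over four centres, 52 steps: -48.6 kcal/mol, 28%; a 4 pi electrocyclic ring closure of a pentadienyl cation, 180 steps: -21.1 kcal/mol, 29%; this step's class, 50 steps: +32.5 kcal/mol, 56%. Within 6 points of the median of this step's class: there lie eight of ten or more of its steps, and so much a next step of the class has to allow for; less far the less uphill that next step is.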